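`CC(C)C[C@H:2]1[CH:5]=[CH:1][CH2:3][S:4]1(=O)=O>>CC(C)C/[CH:2]=[CH:5]/[CH:1]=[CH2:3].O=[S:4]=O`

`CC(C)(C)[C@@H:2]1[CH:5]=[CH:1][CH2:3][S:4]1(=O)=O>>CC(C)(C)/[CH:2]=[CH:5]/[CH:1]=[CH2:3].O=[S:4]=O`

Each of the two reactions drawn here, read from left to right, is a cheletropic loss of sulfur dioxide from a 3-sulfolene to a diene.

The single change between the two structures lies on C2: the isobutyl member carries an isobutyl group there, the tert-butyl member a tert-butyl group. In the isobutyl member, a methylene carbon links C2 to a carbon bearing two methyl groups; in the tert-butyl member, C2 is bonded directly to a carbon bearing three methyl groups. Each molecule is a five-membered cyclic sulfone. Its ring runs from S4, which bears two oxygens, through C2, C5, C1 and C3 back to S4, with a double bond between C5 and C1. Two bonds break in both reactions, C2-S4 and C3-S4, and no bond forms between atoms that were unbonded. Along the carbon chain, C2-C5 rises to a double bond, C1-C3 rises to a double bond, and C5-C1 drops to a single bond. The varied group sits directly on a reacting atom: C2, which also bears one hydrogen, is one of the two carbons that part from S4. The other, C3, is a methylene carbon and bears no substituent. The products of each reaction are sulfur dioxide, which holds S4 and its two oxygens, and an open-chain diene with its carbons in the order C2, C5, C1, C3, where C3 is the terminal methylene and the varied group stands on C2 at the other end.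

One set of geometries, from B3LYP-D3(BJ)/def2-SVP, serves both levels; for either member a barrier is the height above the reactant at its lowest located minimum; no lower barrier is named where the two lie within 1.0 kcal/mol; the barriers are told in electronic energy, in the gas phase. At B3LYP/def2-SVP, the isobutyl member has a barrier of 18.2 kcal/mol and the tert-butyl member one of 16.8 kcal/mol; the tert-butyl member's is the lower by 1.4 kcal/mol. The isobutyl member comes to a barrier of 19.2 kcal/mol at B3LYP-D3(BJ)/def2-SVP, the tert-butyl member to one of 18.3 kcal/mol; with 0.9 kcal/mol between the two, the barriers are too close to call. Set against B3LYP/def2-SVP, B3LYP-D3(BJ)/def2-SVP moves the isobutyl member's barrier by +1.0 kcal/mol and the tert-butyl member's by +1.5 kcal/mol; the gap between the two, counted as the tert-butyl member's barrier less the isobutyl member's, changes from -1.4 kcal/mol to -0.9 kcal/mol, by 0.5 kcal/mol. Taking the counted pairs of the class together, 397 pairs of 293 reactions, a gap moves by 0.5 kcal/mol in the median where a barrier moves by 0.7 kcal/mol (sizes alone), and by 1.1 kcal/mol or less in eight pairs of ten; counted over the 246 pairs whose gap is called at B3LYP/def2-SVP: the same order at B3LYP-D3(BJ)/def2-SVP in 192, the other order in none, too close to call in 54; this pair is among those counted. For a further pair of this class, what the gap is at B3LYP/def2-SVP serves as the estimate at B3LYP-D3(BJ)/def2-SVP, and 1.1 kcal/mol is what eight of ten keep within; the barriers themselves move somewhat further: 0.7 kcal/mol in the median against 0.5 kcal/mol, less than twice as far; how true either level is lies outside these numbers. For this pair the gap's move is 0.5 kcal/mol: within the 1.1 kcal/mol of eight in ten; the pair's order, called at B3LYP/def2-SVP, comes too close to call at B3LYP-D3(BJ)/def2-SVP.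

How often such an estimate holds was counted on some computed cases of the class; for further cases it may hold less often.

The barriers are better taken from ωB97M-V/def2-TZVP, which on the same geometries gives 32.2 kcal/mol for the isobutyl member and 31.0 kcal/mol for the tert-butyl member.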